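`FC(F)(F)[C:4](/[CH:1]=[CH:9]\[CH:3]=[CH2:5])=[CH2:2]`

Look at the drawing: the one substituent in this molecule is a trifluoromethyl group, and it sits on C4, the carbon right next to the methylene end C2. C2 itself carries two hydrogens and nothing else. The other methylene end, C5, also carries two hydrogens, and its neighbour C3 bears a single hydrogen. The two ends of the chain differ in their neighbours: one neighbour has the trifluoromethyl group and the other has a hydrogen. The starting material is `C=C/C=C\C(=C)C(F)(F)F`. With labels on the reacting atoms, the same molecule is `FC(F)(F)[C:4](/[CH:1]=[CH:9]\[CH:3]=[CH2:5])=[CH2:2]`. It is an open chain of six carbons, running C2, C4, C1, C9, C3, C5, with three double bonds as drawn: one at each end and one in the middle. The middle one, between C1 and C9, is drawn cis, and each of these two carbons holds one hydrogen.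

In the reaction the two ends of the chain join: the new bond C5-C2 forms and closes the ring. No bond breaks. The double bonds shift along the chain: C3-C9 rises to a double bond and C1-C4 rises to a double bond, while C5-C3, C9-C1 and C4-C2 each drop to a single bond.

The product is `FC(F)(F)C1=CC=CCC1`. Its ring has six carbons and two double bonds, with one single bond between those two. In labelled form it is `FC(F)(F)[C:4]1=[CH:1][CH:9]=[CH:3][CH2:5][CH2:2]1`. The trifluoromethyl group stays on C4, which is now a ring carbon and one of the four doubly bonded carbons. C2 and C5 are the two methylene carbons of the ring, side by side, and C2 is the ring neighbour of C4. Every carbon keeps the hydrogens it started with.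

A card of this reaction's class is counted over 39 reactions that we have computed ourselves, each with a path that joins its two ends; each is, as drawn, a 6 pi electrocyclic ring closure; all of them start from a 2-substituted hexatriene. The level is ωB97M-V/def2-TZVP//B3LYP-D3(BJ)/def2-SVP in the gas phase, the energies are electronic, and a barrier counts from the minimum at the reactant end of the path. On the card the middle eight tenths of the barriers run from 21.2 kcal/mol to 24.1 kcal/mol, around a median of 22.8 kcal/mol. As an estimate for a member left out, the median of the others has a mean absolute error of 1.0 kcal/mol; for 90% of the members it lies within two kcal/mol. The card's estimate for this reaction, made without it, comes to 22.8 kcal/mol. Computed for this reaction itself, the barrier is 23.8 kcal/mol. That lies inside the span of the card's middle eight tenths. The estimate missed by 1.0 kcal/mol, too low; that is about as large as the card's mean error of 1.0 kcal/mol. At the saddle point, for C5-C2 eight of ten of the card's reactions have 2.27 Å to 2.29 Å, the card estimates 2.28 Å, and the calculation gives 2.26 Å. As judged by how far its bonds have changed, the saddle point is central.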